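What happens to this four-membered ring with a fluorophenyl group on it when it reacts, and how high is its barrier?

Start with what the drawing shows: `Fc1ccc([C:8]2=[CH:3][CH2:1][CH2:9]2)cc1>>Fc1ccc([C:8]([CH:3]=[CH2:1])=[CH2:9])cc1`. In the reactant, C8 carries the aryl group, a six-membered benzene ring with a fluorine para to the point where C8 is attached. The fluorine is bonded to the benzene ring and to no labelled atom. Next to C8 stands C3, which carries one hydrogen, and C8 and C3 share the double bond of the small ring. C1 and C9 are methylene groups with two hydrogens each. Walk round that ring: C8 to C3, C3 to C1, C1 to C9, C9 back to C8, four carbon atoms in all.

Now the product side. The labelled atoms form an open chain, C1, C3, C8, C9, and the aryl group stands on C8 here too. This is a diene with two methylene ends: C1 is doubly bonded to C3, C9 is doubly bonded to C8, and a single bond joins C3 and C8 in the middle. Count the atoms on both sides: the same carbons, the same hydrogens, the same fluorine, so nothing enters or leaves and no hydrogen changes its carbon.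

What, then, has to happen at the ring? C1-C9 breaks, and that is the one bond lost. No new bond forms between atoms that were apart. C1 and C9 each need a home for the electrons of the lost bond. On one side, C1-C3 rises to a double bond. On the other, C8-C9 rises to a double bond. Between them, C3-C8 drops to a single bond. All of this belongs to one step. How high is the barrier to it?

Each number in a solvent rests on single points at the gas-phase geometries, in electronic energy at B3LYP-D3(BJ)/def2-SVP, and is set against the gas phase; the barrier is counted from the minimum at the reactant end of the path; up to 0.5 kcal/mol counts as about the same. For this ring opening the calculation gives a barrier of 35.5 kcal/mol in the gas phase. C1 and C9 are the two methylene carbons of the drawn ring. Acetonitrile lowers the barrier by 0.1 kcal/mol in the conductor-like model and raises it by 0.9 kcal/mol in SMD: the first counts as about the same as in the gas phase. Toluene lowers the barrier by 0.1 kcal/mol in the conductor-like model and raises it by 1.0 kcal/mol in SMD: the first counts as about the same as in the gas phase. Acetonitrile and toluene leave the barrier about where the other does, 0.0 kcal/mol apart, both in the conductor-like model. The charges are IAO charges. The labelled atoms are C1, C3, C8 and C9 of the drawn ring, and the bonds that change at them are C1-C9, which breaks, C1-C3 and C8-C9, which rise to double bonds, and C3-C8, which drops to a single bond. Signs aside, the labelled atoms bear about as much charge at the transition state as at the reactant end of the path. Take 100 steps computed alike whose labelled atoms bear about as much charge, signs aside, at the transition state: acetonitrile in the conductor-like model lowers the barrier in 51 of them, leaves it about the same in 33 and raises it in 16; this step is among the 33 with about the same barrier; in SMD acetonitrile raises this step's barrier.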